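How high is the barrier for `CO[c:9]1o[cH:6][cH:8][cH:7]1.C1CC([CH:3]=[O:1])C1>>CO[C@@:9]12O[C@@H:6]([CH:8]=[CH:7]1)[C@@H:3](C1CCC1)[O:1]2`, and how far does that number differ from one level of theory to the next?

Start with the bonds. C6-C3 and C9-O1 have to form, and those are the two new bonds of the step. C6 is the ring carbon that carries a hydrogen beside the ring oxygen; C9 is the ring carbon on the other side of that oxygen, and it bears the methoxy group. C3 is the aldehyde carbon with the cyclobutyl group on it, and O1 is its oxygen. The drawn product shows what else changes: C3-O1 drops to a single bond, C6-C8 and C7-C9 each drop to a single bond, and C8-C7 rises to a double bond. C9 then holds three oxygen atoms: the methoxy oxygen, the ring oxygen and O1. As drawn, from left to right, this step is a hetero-Diels-Alder reaction of a diene with a heterodienophile.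

The path runs through a saddle point, and there the reacting atoms form a ring of six atoms; its shape is endo, with cyclobutyl as the reference group. That saddle point and the minima on both sides were optimised at B3LYP-D3(BJ)/def2-SVP, and each other level below is a single point on those same structures. Three questions are open. How high is the saddle point above the separated molecules? What is the reaction energy? And how far do both numbers differ at each other level?

Unless something else is named, barriers are counted from the separated molecules and given in electronic energy, in the gas phase, at B3LYP-D3(BJ)/def2-SVP. With that settled, passing the saddle point costs a 12.9 kcal/mol barrier at B3LYP-D3(BJ)/def2-SVP in the gas phase, in electronic energy, above the separated molecules. For the whole step, the calculation has a -2.1 kcal/mol reaction energy at B3LYP-D3(BJ)/def2-SVP in the gas phase, in electronic energy, between the separate, relaxed molecules of the two sides.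

Now the single points, one level after another. We begin with M06-2X/def2-TZVP. On the same structures, the step shows a 16.9 kcal/mol barrier at M06-2X/def2-TZVP//B3LYP-D3(BJ)/def2-SVP in the gas phase, in electronic energy, above the separated molecules. With B3LYP-D3(BJ)/def2-SVP as the reference, M06-2X/def2-TZVP//B3LYP-D3(BJ)/def2-SVP gives a barrier, counted from the separated molecules, that is 4.0 kcal/mol higher, in electronic energy in the gas phase. The step as drawn then carries a -3.7 kcal/mol reaction energy at M06-2X/def2-TZVP//B3LYP-D3(BJ)/def2-SVP in the gas phase, in electronic energy, between the separate, relaxed molecules of the two sides.

The second single point uses PBE0-D3(BJ)/def2-TZVP. Here the step has a 12.6 kcal/mol barrier at PBE0-D3(BJ)/def2-TZVP//B3LYP-D3(BJ)/def2-SVP in the gas phase, in electronic energy, above the separated molecules. With B3LYP-D3(BJ)/def2-SVP as the reference, PBE0-D3(BJ)/def2-TZVP//B3LYP-D3(BJ)/def2-SVP moves the barrier, counted from the separated molecules, by no more than 0.3 kcal/mol, in electronic energy in the gas phase: the two values count as about the same. Its counterpart for the whole step is a -5.4 kcal/mol reaction energy at PBE0-D3(BJ)/def2-TZVP//B3LYP-D3(BJ)/def2-SVP in the gas phase, in electronic energy, between the separate, relaxed molecules of the two sides.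

The third single point uses ωB97M-V/def2-TZVP. The saddle point now stands at a 14.9 kcal/mol barrier at ωB97M-V/def2-TZVP//B3LYP-D3(BJ)/def2-SVP in the gas phase, in electronic energy, above the separated molecules. Beside it comes a -6.1 kcal/mol reaction energy at ωB97M-V/def2-TZVP//B3LYP-D3(BJ)/def2-SVP in the gas phase, in electronic energy, between the separate, relaxed molecules of the two sides. With B3LYP-D3(BJ)/def2-SVP as the reference, ωB97M-V/def2-TZVP//B3LYP-D3(BJ)/def2-SVP gives a barrier, counted from the separated molecules, that is 2.0 kcal/mol higher, in electronic energy in the gas phase.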